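Which bonds have to be made and broken in `C[C@H:6]1[C:3](=[O:7])[CH2:4][CH:1]=[C:9]1c1ccoc1>>C/[CH:6]=[C:9](/c1ccoc1)[CH:1]=[CH2:4].[C-:3]#[O+:7]`? Two have to break: C6-C3 and C4-C3, the two ring bonds at the carbonyl carbon C3. And which have to be made? You will find no pair of atoms here that is newly joined. Every other change is a change of order between atoms that are already neighbours on the left. What are the molecules, then? On the left you have the ketone `C[C@H:6]1[C:3](=[O:7])[CH2:4][CH:1]=[C:9]1c1ccoc1`, a five-membered ring of C6, C3, C4, C1 and C9, with its carbonyl group at C3 and its one ring double bond between C1 and C9. On the right you have the diene `C=C/C(=C\C)c1ccoc1` and carbon monoxide `[C-]#[O+]`.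

As drawn, from left to right, this step is a cheletropic loss of carbon monoxide from a cyclic ketone to a diene.

Now walk round the ring with me. C3 carries O7, and its two ring neighbours are C6 and C4. Take away C6-C3 and C4-C3, and C3 and O7 leave as a molecule of their own. What remains of the ring? An open chain of four carbons, running C6, C9, C1, C4. In that chain C6-C9 rises to a double bond, C1-C4 rises to a double bond, and C9-C1 drops to a single bond. And C3-O7? You see it drawn as a double bond in the ketone and as a triple bond in carbon monoxide, with a formal negative charge on C3 and a formal positive charge on O7.

What does this step carry at its reacting atoms? C6 bears a methyl group and one hydrogen, and it is the stereocentre of the ketone. Its neighbour C9 bears a furan ring, joined through a ring carbon that is one atom away from the furan oxygen. C1 bears one hydrogen. C4 is the methylene group of the ring, and it ends up as the methylene end of the diene. So look at where each breaking bond runs: C6-C3 ends at the carbon with the methyl group, next to the carbon with the furan ring, while C4-C3 ends at the methylene carbon, next to C1.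

A bond's progress is the share made of its change in Wiberg bond order from end to end of the path; the energies, electronic, in the gas phase, at B3LYP-D3(BJ)/def2-SVP, count from the minimum at the reactant end of the path. 56.6 kcal/mol is the barrier, +28.7 kcal/mol the reaction energy. The saddle point has C6-C3 at 1.99 Å (bond order 0.47) and C4-C3 at 2.29 Å (bond order 0.32). There the two breaking bonds have come 59% of their way on the mean; in its class, 333 steps computed alike, the median is 58% and eight of ten lie between 56% and 60%: this step lies at the upper edge of that span, within a point of its end. Halved at the median of their reaction energies, +28.4 kcal/mol, these steps show a median of 57% at the saddle points of the less uphill half and of 58% in the other half: within a point of each other: in this class the two halves do not part; this step is of the more uphill half. Three classes, computed alike and ordered by their median reaction energies, each with that median and, behind it, the median of how far the bonds have come at its saddle points: a diimide reduction of an alkyne, 67 steps: -89.5 kcal/mol, 15%; a 1,3-dipolar cycloaddition of a nitrone to an alkene, 415 steps: -20.9 kcal/mol, 39%; this step's class, 333 steps: +28.4 kcal/mol, 58%. On a next step of this step's class allow for 2 points to either side of the class's median: eight of ten or more of its steps lie within that.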